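`C[C:7]([CH3:9])=[C:8](C)[C:4](C#N)=[O:5]>>C[C:7](=[CH2:9])/[C:8](C)=[C:4](/C#N)[OH:5]`

`C[C:7]([CH3:9])=[C:8](C)[C:4](C1CC1)=[O:5]>>C[C:7](=[CH2:9])/[C:8](C)=[C:4](/C1CC1)[OH:5]`

Each of the two reactions drawn here, read from left to right, is a [1,5] sigmatropic shift of hydrogen from a methyl group, cis to the carbonyl group, to the oxygen of an enone or enal, giving a dienol.

What stays the same in the cyano member and the cyclopropyl member is the chain of reacting atoms. C4 carries the carbonyl oxygen O5 and is joined to C8. C8 bears a methyl group and is double-bonded to C7, and C7 bears two methyl groups, one of which has C9 as its carbon and holds H9. In both reactions H9-O5 forms and H9-C9 breaks, so H9 passes from C9 to O5. Along the chain, C9-C7 rises to a double bond, C8-C4 rises to a double bond, C7-C8 drops to a single bond and C4-O5 drops to a single bond. The one group that is changed sits on C4: a cyano group in the cyano member, a cyclopropyl group in the cyclopropyl member. As drawn, C4 neither gains nor loses a bond; it stands next to O5, the atom that takes up H9. The changed group itself is drawn alike on both sides. Each product is a dienol: C9 is now a terminal methylene carbon on C7, and C4 bears the hydroxyl group of O5 and the changed group.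

A gap is called only where it is larger than 1.0 kcal/mol; the zero of both barriers is the reactant at its lowest located minimum; the barriers are given in electronic energy, all of them at B3LYP-D3(BJ)/def2-SVP; one set of geometries, from the gas phase, serves both media.

The barriers in the gas phase are 25.3 kcal/mol for the cyano member and 26.5 kcal/mol for the cyclopropyl member; the gap is 1.2 kcal/mol, and the lower barrier is the cyano member's.

For the cyano member the barrier in a conductor-like polarizable continuum model of toluene is 25.3 kcal/mol, for the cyclopropyl member it is 27.1 kcal/mol; the gap is 1.8 kcal/mol, and the lower barrier is the cyano member's.

Going from the gas phase to the conductor-like model of toluene, the barrier of the cyano member moves by 0.0 kcal/mol, that of the cyclopropyl member by +0.6 kcal/mol; the cyclopropyl member's barrier less the cyano member's makes a gap of +1.2 kcal/mol before the change and of +1.8 kcal/mol after, a move of 0.6 kcal/mol.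

Taking the counted pairs of the class together, 148 pairs of 120 reactions, by size, the median move is 0.6 kcal/mol for a barrier and 0.1 kcal/mol for a gap, and eight gaps of ten move by 0.2 kcal/mol or less; taken over the 54 pairs whose gap is called in the gas phase: the same order in the conductor-like model of toluene in 48, the other order in none, too close to call in 6; this pair is one of those counted.

Should a further pair of this class come up, carry the gap over from the gas phase to the conductor-like model of toluene unchanged and allow 0.2 kcal/mol, which covers eight cases of ten; a single barrier is another matter: its median move, 0.6 kcal/mol, is at least twice the gap's, 0.1 kcal/mol; how true the continuum model is lies outside these numbers.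

Here the gap moves by 0.6 kcal/mol, which is beyond the allowance of 0.2 kcal/mol; the order of the two holds, with the cyano member the lower in the gas phase as in the conductor-like model of toluene.

How often such an estimate holds was counted on some computed cases of the class; for further cases it may hold less often.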